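`C[c:7]1[n:9][n:10][cH:2][n:4][n:11]1.C[C:6]#[C:1]C(F)(F)F`

On the ring, C7 bears a methyl group and C2 a hydrogen. On the triple bond, C6 bears a methyl group and C1 a trifluoromethyl group. C7 stands between N9 and N11, and C2 stands between N10 and N4. The ring is six-membered and holds four nitrogens.

The reaction as drawn is `C[c:7]1[n:9][n:10][cH:2][n:4][n:11]1.C[C:6]#[C:1]C(F)(F)F>>C[C@:7]12[N:9]=[N:10][C@H:2]([N:4]=[N:11]1)[C:6](C)=[C:1]2C(F)(F)F`.

As drawn, from left to right, this step is a Diels-Alder reaction of an azine with an alkyne.

Two bonds form, C7-C1 and C2-C6. C1-C6 is drawn triple on the left and double on the right, and N9-N10 and N11-N4 gain double-bond character.

The forecaster reasoned that both new bonds would be made in a single pass over one transition state, so one stage should follow. The forecaster thought the ring would pair best with an electron-rich partner. It reasoned that the trifluoromethyl group would drain electron density from the triple bond, and that the methyl group on C6 would give back too little. It argued that the methyl group on C7 would slightly deactivate the ring. The barrier should therefore sit clearly above that of a well-matched addition to such a ring.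

The forecaster argued that C6 should be the more nucleophilic end of the alkyne (probably a mistake, as both groups on the triple bond favour C1 as that end), and that C2 should be the more accepting ring carbon. It expected C2-C6 to change before C7-C1. The forecaster judged that the transition state would be central.

Now to the calculation. The setting, unless another is named: electronic energy, B3LYP-D3(BJ)/def2-SVP, the gas phase, with a barrier measured from the complex of the two partners. Further, by bond order is meant the Wiberg bond order in the IAO basis.

Where does the transition state lie? The transition state is reached at 42% of the stretch of the path in which the bonds change. The atoms to watch are C7 and C2: 42% of the way along the stretch of the path in which the bonds change, the electronic energy at B3LYP-D3(BJ)/def2-SVP in the gas phase lies 23.2 kcal/mol above the complex of the two partners; C7-C1 measures 2.26 Å (bond order 0.29), C2-C6 measures 2.20 Å (0.29).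

How far along are the forming bonds there? The blind forecast that the transition state would be central does not hold: early or late is judged here by the bond orders: on average the two forming bonds have come 29% of their way at the transition state (early under 40%, late over 60%), which makes it early; the place on the way, in per cent of the stretch, is a second measure.

Do the two new bonds change together or one after the other? C2-C6 is half changed at 56% of the stretch of the path in which the bonds change, and C7-C1 is half changed at 58% of that stretch. The blind forecast that C2-C6 would change before C7-C1 along the path stays open: the calculation does not settle it.

How high is the climb? The calculation gives a 24.9 kcal/mol barrier in electronic energy above the complex of the two partners at ωB97M-V/def2-TZVP//B3LYP-D3(BJ)/def2-SVP in the gas phase. The path's own figure is a 23.2 kcal/mol barrier in electronic energy above the complex of the two partners at B3LYP-D3(BJ)/def2-SVP in the gas phase. The blind forecast of 26.0 kcal/mol for the barrier in electronic energy above the complex of the two partners at B3LYP-D3(BJ)/def2-SVP in the gas phase lies 2.8 kcal/mol over the calculated value.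

How many stages does the path have? The blind forecast that the path would run in one stage holds: the path has a single stage.

What stands at C1 and C6 further along? Their distances to C7 and C2 are the ones to read: 77% of the way along the stretch of the path in which the bonds change, the electronic energy at B3LYP-D3(BJ)/def2-SVP in the gas phase lies 0.4 kcal/mol above the complex of the two partners; C7-C1 measures 1.89 Å (bond order 0.74), C2-C6 measures 1.75 Å (0.80).

The path goes on beyond the point at 77% of that stretch: the energy there is still 33.3 kcal/mol above the minimum at the product end of the path. The calculation finds a reaction energy of -32.9 kcal/mol in electronic energy between the minima at the two ends of the path at B3LYP-D3(BJ)/def2-SVP in the gas phase.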